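As drawn, the reactant `C/[N:2]=[N:5]/N/[CH:7]=[CH:9]\[NH2:6]` is an open chain. At one end a methyl group sits on N2, which is doubly bonded to N5. N5 is joined through an amine nitrogen that bears one hydrogen to C7, and C7 is doubly bonded to C9. C9 carries the terminal amino group, N6, and H6 is one of the hydrogens of that group. In the product `[H]/[N:6]=[CH:9]/[CH:7]1N[N:5]1[NH:2]C` the chain has closed on itself: C7, N5 and the amine nitrogen between them make up a three-membered ring, N2 hangs outside that ring with its methyl group and H6, and N6 is an imine nitrogen.

Reading one structure against the other gives the list of changes. N6-H6 breaks and N2-H6 forms, so H6 passes from one end of the chain to the other. C7-N5 forms and closes the small ring. N5-N2 drops to a single bond, C7-C9 drops to a single bond, and N6-C9 rises to a double bond. At the saddle point the reacting atoms N2, H6, N6, C9, C7 and N5 form a ring of six atoms.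

The saddle point and the minima on both sides of it were optimised at B3LYP-D3(BJ)/def2-SVP in the gas phase; the other levels are single points on those geometries. How far does the barrier move when the level is changed? And how high is it at each level? A convention is needed to begin with: unless something else is named, an energy here is an electronic energy at B3LYP-D3(BJ)/def2-SVP in the gas phase, and a barrier is counted from the minimum at the reactant end of the path.

The shifts are taken in turn, starting with the level whose name stands closest to that of the geometries. The calculation gives that, in electronic energy in the gas phase, the change from B3LYP-D3(BJ)/def2-SVP to B3LYP/def2-SVP//B3LYP-D3(BJ)/def2-SVP raises the barrier, counted from the minimum at the reactant end of the path, by 1.5 kcal/mol. For the remaining level it gives that, in electronic energy in the gas phase, the change from B3LYP-D3(BJ)/def2-SVP to ωB97M-V/def2-TZVP//B3LYP-D3(BJ)/def2-SVP moves the barrier, counted from the minimum at the reactant end of the path, by 0.2 kcal/mol, which counts as about the same.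

The barriers themselves come next, in the same order of levels. At the level of the geometries the calculation gives a barrier of 39.0 kcal/mol in electronic energy above the minimum at the reactant end of the path at B3LYP-D3(BJ)/def2-SVP in the gas phase. The single points at the next level give a barrier of 40.5 kcal/mol in electronic energy above the minimum at the reactant end of the path at B3LYP/def2-SVP//B3LYP-D3(BJ)/def2-SVP in the gas phase. Those at the remaining level give a barrier of 38.8 kcal/mol in electronic energy above the minimum at the reactant end of the path at ωB97M-V/def2-TZVP//B3LYP-D3(BJ)/def2-SVP in the gas phase.

What does each level give for the energy of the ring-closed product against the open chain? For the optimisation level the calculation gives a reaction energy of 36.1 kcal/mol in electronic energy between the minima at the two ends of the path at B3LYP-D3(BJ)/def2-SVP in the gas phase. The next level gives a reaction energy of 37.6 kcal/mol in electronic energy between the minima at the two ends of the path at B3LYP/def2-SVP//B3LYP-D3(BJ)/def2-SVP in the gas phase. The remaining level gives a reaction energy of 30.2 kcal/mol in electronic energy between the minima at the two ends of the path at ωB97M-V/def2-TZVP//B3LYP-D3(BJ)/def2-SVP in the gas phase.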